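The question is what becomes of the barrier for adding an aldehyde to a formyl-substituted diene when the 3-furyl group on the aldehyde gives way to a 3,5-difluorophenyl group.

The 3-furyl member is drawn as `O=C[C:6]([CH:3]=[CH2:1])=[CH2:9].c1cc(C[CH:7]=[O:8])co1>>O=C[C:6]1=[CH:3][CH2:1][C@H:7](Cc2ccoc2)[O:8][CH2:9]1`. The diene `[CH2:1]=[CH:3][C:6](=[CH2:9])C=O` carries its formyl group on C6, and C6 is bonded to the methylene end C9 and, through C3, to the methylene end C1. The aldehyde `[O:8]=[CH:7]Cc1ccoc1` has C7 double-bonded to O8, and C7 carries a methylene bridge that holds the furan ring. In the other member the aldehyde is `[O:8]=[CH:7]Cc1cc(F)cc(F)c1`, with the 3,5-difluorophenyl group on that same bridge. The varied group stands one atom away from C7, on an atom that gains no bond. Two bonds form, C1-C7 and C9-O8, and a ring of six atoms closes. C3-C6 rises to a double bond, while C1-C3, C6-C9 and C7-O8 each drop to a single bond.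

The forecaster reasoned that the formyl group pulls electron density out of the diene, and that O8 must act as the nucleophilic end toward C9. It reasoned that a barrier should fall as the aldehyde oxygen gains electron density. The forecaster thought that the bridge would let the ring act only by induction and through space. The two fluorines should deplete O8 slightly, while the 3-furyl group should leave it more nucleophilic. The forecaster concluded that the 3-furyl member would have the lower barrier, and it judged the size of that gap from the insulating methylene.

Unless the sentence names something else, read every energy as electronic energy at ωB97M-V/def2-TZVP on geometries from B3LYP-D3(BJ)/def2-SVP in the gas phase and every barrier as measured from the separated molecules. The blind forecast that the 3-furyl member would have the lower barrier does not hold: the barrier in electronic energy above the separated molecules at ωB97M-V/def2-TZVP//B3LYP-D3(BJ)/def2-SVP in the gas phase for the 3,5-difluorophenyl member, 18.6 kcal/mol, is lower than that for the 3-furyl member, 20.1 kcal/mol. On the size of the difference, the blind forecast of 1.0 kcal/mol for the gap by which the 3-furyl member would lie below the other, both barriers taken in electronic energy above the separated molecules at ωB97M-V/def2-TZVP//B3LYP-D3(BJ)/def2-SVP in the gas phase, came out 2.5 kcal/mol too large. Set member against member, the barrier in electronic energy above the separated molecules at ωB97M-V/def2-TZVP//B3LYP-D3(BJ)/def2-SVP in the gas phase of the 3-furyl member lies 1.5 kcal/mol above that of the 3,5-difluorophenyl member.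

The bridge hangs on C7. The questions at the transition state are C1-C7, at the atom that holds the bridge, and then C9-O8. Each member's transition state is endo, with the reacting atoms in a ring of six. By bond order is meant the Wiberg bond order in the IAO basis, at B3LYP-D3(BJ)/def2-SVP. Turning to the two forming bonds, the two members are about the same in the C1-C7 distance, the C9-O8 distance, the mean share of their change in bond order that the two forming bonds have made and the synchronicity, all at the transition state. Along the path, the transition state is central in both members.

The products are `O=C[C:6]1=[CH:3][CH2:1][C@H:7](Cc2ccoc2)[O:8][CH2:9]1` and `O=C[C:6]1=[CH:3][CH2:1][C@@H:7](Cc2cc(F)cc(F)c2)[O:8][CH2:9]1`, each with O8 in the new ring and the formyl group on the double bond C3-C6. At the end of the step, the reaction energy in electronic energy between the separate, relaxed molecules of the two sides at ωB97M-V/def2-TZVP//B3LYP-D3(BJ)/def2-SVP in the gas phase for the 3,5-difluorophenyl member, -33.0 kcal/mol, is lower than that for the 3-furyl member, -30.9 kcal/mol. A second pair of barriers completes the answer: the barrier in electronic energy above the separated molecules at B3LYP-D3(BJ)/def2-SVP in the gas phase for the 3,5-difluorophenyl member, 11.9 kcal/mol, is lower than that for the 3-furyl member, 14.1 kcal/mol.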